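`[Ni:2]([CH2:6][CH2:4]c1cc(C(c2c3cc(ccc3oc2CC)OC)=O)cc(c1O)Br)([Cl:5])<-[P:3](C(C)(C)C)(c1ccccc1-c1ccccc1)C(C)(C)C`

Our organic partner is a phenol ring, and it is bound to Ni2 through a side chain: C4 sits on the ring, and C6, bonded to C4, carries the metal. On that ring the hydroxyl carbon stands between the carbon holding C4 and the carbon holding bromine. A ketone carbonyl on the same ring links it to a benzofuran, whose furan ring holds an ethyl group and whose benzene ring holds a methoxy group. Let us put the whole step on the board: `[Ni:2]([CH2:6][CH2:4]c1cc(C(c2c3cc(ccc3oc2CC)OC)=O)cc(c1O)Br)([Cl:5])<-[P:3](C(C)(C)C)(c1ccccc1-c1ccccc1)C(C)(C)C>>[NiH:2]<-1([Cl:5])(<-[CH2:6]=[CH:4]1c1cc(cc(c1O)Br)C(=O)c1c(CC)oc2c1cc(cc2)OC)<-[P:3](C(C)(C)C)(c1c(-c2ccccc2)cccc1)C(C)(C)C`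

The drawing shows a beta-hydride elimination at nickel. The ligands on Ni2 at the start include a biphenylyl di-tert-butylphosphine and chloride. Behind the energies and coordinates stands the neural network potential OrbMol v2. By the drawing, Ni2-H4 forms, and C4-H4 breaks; C4 joins Ni2 as part of the bound alkene.

We circle Ni2, H4 and C4, and the drawing leaves us with questions. Does the metal already hold H4 before the step begins? At the start H4 and C4 are held by Ni2 in an agostic contact that is not drawn. Which atoms face each other across the metal? On Ni2, C6 lies opposite P3 at the start and the former H4 opposite Cl5 at the end; forms with the ligands rearranged were not computed.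

How far does H4 travel to reach Ni2? In the starting form Ni2-H4 is 1.62 Å, at the top of the barrier 1.44 Å, in the final form 1.44 Å. And what holds it back on the carbon side? In the starting form C4-H4 reads 1.22 Å. The saddle-point length of C4-H4 is left out, as the method fixes it less well.

Now we turn to the carbon chain. How does it sit on the metal? Ni2-C4 is 2.14 Å in the starting form. Ni2-C6 goes from 1.89 Å in the starting form to 2.02 Å at the top of the barrier. Does the C6-C4 bond turn into an alkene along the way? C6-C4 is 1.47 Å in the starting form, 1.39 Å at the top of the barrier and 1.35 Å in the final form.

What happens to the other ligands on Ni2? Ni2-P3 is 2.33 Å in the starting form, 2.23 Å at the top of the barrier and 2.17 Å in the final form. Ni2-Cl5 passes from 2.18 Å in the starting form to 2.23 Å at the top of the barrier and to 2.25 Å in the final form. And how does H4 sit against the phosphorus? The angle P3-Ni2-H4 reads 78° at the top of the barrier, against 87° in the starting form and 68° in the final form.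

That leaves the energies. OrbMol v2 approximates ωB97M-V/def2-TZVPD; a small network taught at this level on like steps corrected the electronic energies. Which spin state are we on? All three points were computed with paired spins, as a singlet. The scale is gas-phase electronic energy, from the starting minimum. Going forward, we climb a 3.9 kcal/mol barrier. The path was traced from a single initial conformer. Counted from the start, the final form is 1.6 kcal/mol higher. One barrier of the step, forward or back, lies near the error of the method. Electronic energies contain no zero-point energy, while a hydrogen moves in this step.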